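The case is the step `[C-:1]#[O+:2].[H]/N=[C:5](/C)[O:3]C>>[H]/N=[C:5](/C)[C:1](=[O:2])[O:3]C`. In the second reactant, `[H]/N=[C:5](/C)[O:3]C`, C5 carries a methyl group, a doubly bonded imino nitrogen with its hydrogen, and the methoxy oxygen O3, which in turn carries the second methyl group. The other reactant, `[C-:1]#[O+:2]`, is carbon monoxide, with a formal negative charge on C1 and a formal positive charge on O2. In the product, `[H]/N=[C:5](/C)[C:1](=[O:2])[O:3]C`, C1 stands between C5 and O3, and an ester group sits on C5. Two bonds form, C1-C5 and C1-O3; C5-O3 breaks; and C1-O2 drops to a double bond. At the saddle point C1, C5 and O3 form a three-membered ring, and C1-O2 lies outside it.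

The saddle point and the minima on both sides were optimised at B3LYP-D3(BJ)/def2-SVP in gas phase; B3LYP/def2-SVP and ωB97M-V/def2-TZVP are single points on those same structures. How high does this saddle point stand above the separated molecules, and how far does that number differ from one of these levels to the next? What does the dispersion term do to it?

The level is B3LYP-D3(BJ)/def2-SVP in the gas phase and the energies are given in electronic energy, unless something else is named; a barrier is counted from the separated molecules. Start with the two levels that share a basis set: at B3LYP-D3(BJ)/def2-SVP, in electronic energy, the D3(BJ) dispersion term lowers the barrier, counted from the separated molecules, by 3.3 kcal/mol. For the remaining single point, going from B3LYP-D3(BJ)/def2-SVP to ωB97M-V/def2-TZVP//B3LYP-D3(BJ)/def2-SVP, in electronic energy in the gas phase, raises the barrier, counted from the separated molecules, by 9.2 kcal/mol.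

As for the barriers themselves, keeping the structures of the saddle point and of the minima on both sides as B3LYP-D3(BJ)/def2-SVP gave them, the barrier in electronic energy above the separated molecules in the gas phase is 54.0 kcal/mol at B3LYP-D3(BJ)/def2-SVP, 57.3 kcal/mol at B3LYP/def2-SVP and 63.2 kcal/mol at ωB97M-V/def2-TZVP.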